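Two new bonds have to be made between the diene `Cl/[CH:5]=[CH:1]\[CH:9]=[CH2:4]` and the aldehyde `FC[CH:2]=[O:8]`: C2 and O8 each join a terminus of the diene, C4 or C5, and the drawing shows no bond breaking outright. In the same step C2-O8 drops to a single bond, C5-C1 drops to a single bond, C9-C4 drops to a single bond and C1-C9 rises to a double bond. The chlorine stands on C5 and the fluoromethyl group on C2, and these two atoms mark the fork.

One pairing makes C5-C2 and C4-O8, as in `Cl/[CH:5]=[CH:1]\[CH:9]=[CH2:4].FC[CH:2]=[O:8]>>FC[C@@H:2]1[C@@H:5](Cl)[CH:1]=[CH:9][CH2:4][O:8]1`; the ortho paths go this way. The other pairing makes C4-C2 and C5-O8, as in `Cl/[CH:5]=[CH:1]\[CH:9]=[CH2:4].FC[CH:2]=[O:8]>>FC[C@@H:2]1[CH2:4][CH:9]=[CH:1][C@@H:5](Cl)[O:8]1`; the meta paths go this way. Either pairing closes a six-membered ring as drawn, with one oxygen in it and a ring double bond between C1 and C9. In the ortho products the chlorine-bearing C5 is bonded to C2; in the meta products it is bonded to O8, and one ring carbon then carries both chlorine and oxygen. Each pairing runs under two names, endo and exo, and each name has its own stereoisomer: `FC[C@H]1OCC=C[C@@H]1Cl` for endo ortho, `FC[C@@H]1OCC=C[C@@H]1Cl` for exo ortho, `FC[C@@H]1CC=C[C@H](Cl)O1` for exo meta and `FC[C@@H]1CC=C[C@@H](Cl)O1` for endo meta.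

The progress of a bond is counted by its order, and bond orders are Wiberg bond orders in the IAO basis, at B3LYP-D3(BJ)/def2-SVP. How far have the forming bonds come at each transition state? How high is each barrier? Do the two pairings or the two names separate the barriers?

Start with the endo ortho path, where the reacting atoms form a ring of six atoms at the transition state. C5-C2 stands at 45% of its change in bond order at the transition state of the endo ortho path, and C4-O8 stands at 37% of its change in bond order. The two forming bonds have made 41% of their change in bond order on average, with a synchronicity of 0.90 at the transition state of the endo ortho path. How high does this transition state stand? Unless the sentence names something else, read every energy as electronic energy at ωB97M-V/def2-TZVP on geometries from B3LYP-D3(BJ)/def2-SVP in the gas phase and every barrier as measured from the separated molecules. The endo ortho path has a 27.8 kcal/mol barrier in electronic energy above the separated molecules at ωB97M-V/def2-TZVP//B3LYP-D3(BJ)/def2-SVP in the gas phase on the endo ortho path.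

The exo ortho path makes the same two bonds, again through a ring of six reacting atoms. C5-C2 stands at 44% of its change in bond order at the transition state of the exo ortho path, and C4-O8 stands at 37% of its change in bond order. The two forming bonds have made 40% of their change in bond order on average, with a synchronicity of 0.92 at the transition state of the exo ortho path. This path comes to a 29.7 kcal/mol barrier in electronic energy above the separated molecules at ωB97M-V/def2-TZVP//B3LYP-D3(BJ)/def2-SVP in the gas phase on the exo ortho path.

Now the other pairing, with its own ring of six reacting atoms, taken by the exo name. C4-C2 stands at 44% of its change in bond order at the transition state of the exo meta path, and C5-O8 stands at 33% of its change in bond order. The two forming bonds have made 39% of their change in bond order on average, with a synchronicity of 0.85 at the transition state of the exo meta path. The exo meta path shows a 29.5 kcal/mol barrier in electronic energy above the separated molecules at ωB97M-V/def2-TZVP//B3LYP-D3(BJ)/def2-SVP in the gas phase on the exo meta path.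

The endo meta path remains. C4-C2 stands at 45% of its change in bond order at the transition state of the endo meta path, and C5-O8 stands at 33% of its change in bond order. The two forming bonds have made 39% of their change in bond order on average, with a synchronicity of 0.85 at the transition state of the endo meta path. Its transition state comes to a 28.5 kcal/mol barrier in electronic energy above the separated molecules at ωB97M-V/def2-TZVP//B3LYP-D3(BJ)/def2-SVP in the gas phase on the endo meta path.

Now the barriers side by side, beginning with the two endo paths: the barrier in electronic energy above the separated molecules at ωB97M-V/def2-TZVP//B3LYP-D3(BJ)/def2-SVP in the gas phase of the endo meta path and that of the endo ortho path lie 0.7 kcal/mol apart, which counts as about the same. The endo ortho path and the endo meta path lie too close to name a winner. Turning to the exo ortho path, from the endo ortho path to the exo ortho path the barrier in electronic energy above the separated molecules at ωB97M-V/def2-TZVP//B3LYP-D3(BJ)/def2-SVP in the gas phase goes up by 1.9 kcal/mol, from 27.8 kcal/mol to 29.7 kcal/mol. Turning to the exo meta path, from the endo ortho path to the exo meta path the barrier in electronic energy above the separated molecules at ωB97M-V/def2-TZVP//B3LYP-D3(BJ)/def2-SVP in the gas phase goes up by 1.7 kcal/mol, from 27.8 kcal/mol to 29.5 kcal/mol. Between the two exo paths, the barrier in electronic energy above the separated molecules at ωB97M-V/def2-TZVP//B3LYP-D3(BJ)/def2-SVP in the gas phase on the exo meta path, 29.5 kcal/mol, and that on the exo ortho path, 29.7 kcal/mol, are about the same. Across all four members the calculation gives a range of 1.9 kcal/mol between the lowest and the highest value of the barrier in electronic energy above the separated molecules at ωB97M-V/def2-TZVP//B3LYP-D3(BJ)/def2-SVP in the gas phase in the series.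

The products complete the profiles. The endo ortho path has a reaction energy of -29.6 kcal/mol in electronic energy between the separate, relaxed molecules of the two sides at ωB97M-V/def2-TZVP//B3LYP-D3(BJ)/def2-SVP in the gas phase on the endo ortho path. The exo ortho path shows a reaction energy of -29.3 kcal/mol in electronic energy between the separate, relaxed molecules of the two sides at ωB97M-V/def2-TZVP//B3LYP-D3(BJ)/def2-SVP in the gas phase on the exo ortho path. The exo meta path comes to a reaction energy of -30.4 kcal/mol in electronic energy between the separate, relaxed molecules of the two sides at ωB97M-V/def2-TZVP//B3LYP-D3(BJ)/def2-SVP in the gas phase on the exo meta path. The endo meta path has a reaction energy of -34.3 kcal/mol in electronic energy between the separate, relaxed molecules of the two sides at ωB97M-V/def2-TZVP//B3LYP-D3(BJ)/def2-SVP in the gas phase on the endo meta path.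

Where does each transition state stand on its path? For the ortho pairing, the transition state of the endo ortho path is central, and the transition state of the exo ortho path is central. For the meta pairing, the transition state of the exo meta path is early, and the transition state of the endo meta path is early.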